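`O=[C:6]([CH:3]=[N+:5]=[N-:1])[CH2:7]Cc1ccc(C(F)(F)F)cc1`

C7-C3 has to be made, and C7-C6 and C3-N5 have to be broken, in `O=[C:6]([CH:3]=[N+:5]=[N-:1])[CH2:7]Cc1ccc(C(F)(F)F)cc1>>[N:1]#[N:5].O=[C:6]=[CH:3][CH2:7]Cc1ccc(C(F)(F)F)cc1`. As drawn, from left to right, this step is a Wolff rearrangement. The single reactant is an open-chain diazo ketone. Its carbonyl carbon C6 carries the oxygen and two carbon neighbours: C3, the diazo carbon, and C7, a methylene carbon. C3 bears one hydrogen and is bonded to N5, which carries the formal positive charge. N5 is in turn bonded to N1, which carries the formal negative charge. C7 is joined to a second methylene carbon, and that carbon is joined to a benzene ring, which carries a trifluoromethyl group para to the chain. The second methylene carbon, the benzene ring and the trifluoromethyl group take part in none of the bond changes and stay attached to C7 as drawn. C7 is bonded to C6 on the left of the arrow and to C3 on the right. C3-N5 breaks, and N5 and N1 leave as dinitrogen, where N5-N1 is a triple bond in place of the double bond drawn in the reactant. C6-C3, drawn single in the reactant, rises to a double bond. The organic product is a ketene: C6 now bears the oxygen and C3, each by a double bond, and C3 bears its hydrogen and C7. Both products are drawn as neutral molecules with no formal charges. Electronic energies in the gas phase, barriers from the reactant at its lowest located minimum; both levels on geometries from B3LYP-D3(BJ)/def2-SVP. The barrier of this step: 43.6 kcal/mol at B3LYP-D3(BJ)/def2-SVP; 37.7 kcal/mol at B3LYP-D3(BJ)/def2-TZVP; the move, -5.9 kcal/mol. In its class, 101 steps computed alike, the same change comes to -5.7 kcal/mol in the median and to between -6.2 kcal/mol and -4.9 kcal/mol in eight of ten: this step lies inside that span. What to allow for on a next step of this class computed alike: 0.8 kcal/mol around the barrier at B3LYP-D3(BJ)/def2-SVP with the class's median added, as in eight of ten or more of these steps. On this step itself 43.6 kcal/mol with the median added gives 37.9 kcal/mol, 0.2 kcal/mol from the 37.7 kcal/mol at B3LYP-D3(BJ)/def2-TZVP: within that allowance; taken as it is, the barrier at B3LYP-D3(BJ)/def2-SVP misses that at B3LYP-D3(BJ)/def2-TZVP by 5.9 kcal/mol; this step is itself among the 101 steps counted.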